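`[BH3-:5][NH3+:1].C/[N:9]=[CH:6]/CC(F)(F)F`

Which of the bonds H1-N1, B5-H5, H1-N9 and H5-C6 are made and which are broken in `[BH3-:5][NH3+:1].C/[N:9]=[CH:6]/CC(F)(F)F>>[BH2:5][NH2:1].C[NH:9][CH2:6]CC(F)(F)F`?

As drawn, from left to right, this step is a transfer of two hydrogens from an amine borane to an imine.

Let us take the two molecules in turn, beginning with the amine borane `[BH3-:5][NH3+:1]`. B5 and N1 are joined. B5 carries three hydrogens, H5 among them, and a formal negative charge. N1 carries three hydrogens, H1 among them, and a formal positive charge. The imine `C/[N:9]=[CH:6]/CC(F)(F)F` has a double bond between C6 and N9. N9 bears a methyl group, and C6 bears one hydrogen and a methylene group that ends in a trifluoromethyl group.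

Now to your question. H1-N1 breaks and H1-N9 forms, as H1 passes from N1 to N9. B5-H5 breaks and H5-C6 forms, as H5 passes from B5 to C6. C6-N9 drops to a single bond. On one side this gives `[BH2:5][NH2:1]`, with two hydrogens on B5, two on N1 and no formal charges. On the other side it gives the amine `C[NH:9][CH2:6]CC(F)(F)F`, where N9 bears the former H1 and C6 bears two hydrogens, the former H5 one of them.

Each barrier stands above the separated molecules; the barriers told here are electronic energies, all at B3LYP-D3(BJ)/def2-SVP; the geometries are those optimised in the gas phase, and a solvent model enters by single-point energies on them. This step's barrier is 5.2 kcal/mol in the gas phase and 10.4 kcal/mol in a conductor-like polarizable continuum model of toluene: a change of +5.2 kcal/mol. Looking at all 117 counted steps of this class, this change of medium moves the barrier by +5.2 kcal/mol in the median; +3.7 kcal/mol to +6.1 kcal/mol covers eight of ten steps; this step belongs to those counted and lies within that span. For a further step that belongs to this class, its barrier in the gas phase plus 5.2 kcal/mol stands for the one in the conductor-like model of toluene, the margin being 1.5 kcal/mol, the farthest that the span runs from its median; the margin takes up the spread of the shift: how near a continuum model comes to a real solvent is another matter. Put to this step, the rule gives 5.2 kcal/mol plus 5.2 kcal/mol, or 10.4 kcal/mol: to the tenth the barrier computed in the conductor-like model of toluene; without the 5.2 kcal/mol of the rule the gap is 5.2 kcal/mol. On the same geometries the more reliable ωB97M-V/def2-TZVP gives this step a gas-phase barrier of 13.1 kcal/mol.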